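Look at what the forecaster had on its desk: the structures, the bonds that change, the level, the medium and the question asked. It had no number from the calculation. You get the same view now: `c1c(ccc(-c2ccc(cc2)C#N)c1)OCCC[N:4]1CCNCCC1.c1(ccc([CH2:8][Br:5])cc1)F>>N#Cc1ccc(-c2ccc(OCCC[N@@+:4]3([CH2:8]c4ccc(F)cc4)CCCNCC3)cc2)cc1.[Br-:5]`.

What can you read off this? The substrate `c1c(-c2ccc(OCCC[N:4]3CCNCCC3)cc2)ccc(c1)C#N` has a seven-membered ring with two nitrogens. N4 is the ring nitrogen that bears the chain to the oxygen, and the other ring nitrogen carries a hydrogen. In the fluorobenzyl bromide `c1(F)ccc(cc1)[CH2:8][Br:5]`, C8 sits between the aromatic ring and Br5. Both reactants are neutral. N4-C8 forms and C8-Br5 breaks. The products, `N#Cc1ccc(-c2ccc(OCCC[N@@+]3(Cc4ccc(F)cc4)CCCNCC3)cc2)cc1` and `[Br-]`, carry formal charges of opposite sign. As drawn, the step is a halide displacement at carbon by a tertiary amine.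

How much should that cost you? The forecaster reasoned that two neutral partners would have to separate charge here. It expected attraction within the pair to be the main payment for that separation. It expected the benzylic carbon and the good bromide leaving group to lower the barrier. The forecaster thought that the basic nitrogen would help too, but that its three substituents would cost some energy. It reasoned that the free ring amine might turn its hydrogen toward the departing bromide.

And the transition state? The forecaster expected a late one. It pictured C8-Br5 strongly stretched and N4-C8 fairly close to bonding.

Now to the calculation. OrbMol v2 (a neural network potential) provided both geometries and energies. The scale is gas-phase free energy (298 K and 1 atm, low modes treated after Grimme), from the partners' complex, unless said otherwise.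

How high is the step? The calculation yields a barrier of 28.4 kcal/mol. The blind forecast of 19.0 kcal/mol for the barrier lies 9.4 kcal/mol under the calculated value. The path began from one starting conformer.

What does the transition state look like? GFN2-xTB yielded the Wiberg bond orders and the charges. Here you read an N4-C8 bond order of 0.32 at the transition state and a C8-Br5 bond order of 0.47.

And the distances? Take the carbon-bromine bond: the optimised structures have C8-Br5 at 1.96 Å in the path's first minimum and C8-Br5 measuring 2.55 Å in the transition structure. The forecast of 2.50 Å for C8-Br5 is 0.05 Å shorter than the calculated value. Turn to the nitrogen-carbon bond, where you find N4-C8 at 1.53 Å at the path's product end and N4-C8 measuring 2.06 Å at the saddle. The forecast of 2.08 Å for N4-C8 is 0.02 Å longer than the calculated value. The potential imitates ωB97M-V with def2-TZVPD.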